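What does the path look like when this diazirine loses dinitrogen?

Let us start at the reactant end of the path, with the molecule as drawn, `CC(=O)OCC[C:3]1([Cl:8])[N:5]=[N:6]1`. Read the string from the left: an ester group, then two methylene groups, then a ring. The ring has three members, one carbon and two nitrogens, and the two nitrogens are joined by a double bond. With labels, the ring carbon is C3 and the ring nitrogens are N5 and N6. C3 carries four partners: the chain, Cl8, N5 and N6.

Now write the whole step out with its labels: `CC(=O)OCC[C@@:3]1([Cl:8])[N:5]=[N:6]1>>CC(=O)OCC[C:3][Cl:8].[N:5]#[N:6]`. On the right stand two species, `CC(=O)OCC[C]Cl` and `N#N`.

As drawn, from left to right, this step is a loss of dinitrogen from a diazirine to a carbene.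

Compare the two sides atom by atom. Two bonds break, C3-N5 and C3-N6, and C3 is the atom that they share, so C3 is the place to keep your eye on. On the right, C3 is bonded to the chain and to Cl8 alone. N5-N6 goes from the double bond of the ring to the triple bond of dinitrogen. The ester group and the two methylene groups stand alike on both sides of the arrow, and Cl8 stays on C3 on both sides.

Two conventions hold for all that comes: energies are given in electronic energy at B3LYP-D3(BJ)/def2-SVP in the gas phase, unless something else is named, and a barrier is counted from the minimum at the reactant end of the path, and the bond orders are of Wiberg's kind, in the IAO basis. Along the path the bonds change in one stage.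

Where does the transition state lie? The transition state comes at 36% of the stretch of the path in which the bonds change. Look at C3-N5 and C3-N6: 36% into the stretch of the path in which the bonds change, the electronic energy at B3LYP-D3(BJ)/def2-SVP in the gas phase stands at 33.3 kcal/mol above the minimum at the reactant end of the path; C3-N5 is 2.07 Å long (bond order 0.51), C3-N6 is 1.76 Å long (0.64).

How far have the two breaking bonds changed at the transition state? The two breaking bonds have made 40% of their change in bond order at the transition state, on average: by that measure (under 40% early, over 60% late) it is central; where it lies on the way, in per cent of the stretch, is another measure.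

How high is the barrier? The calculation gives a barrier in electronic energy above the minimum at the reactant end of the path at B3LYP-D3(BJ)/def2-SVP in the gas phase that comes to 33.3 kcal/mol. Beside it stands a barrier in electronic energy above the minimum at the reactant end of the path at ωB97M-V/def2-TZVP//B3LYP-D3(BJ)/def2-SVP in the gas phase that comes to 34.3 kcal/mol.

Then take C3-N5 and C3-N6 again: 98% into the stretch of the path in which the bonds change, the electronic energy at B3LYP-D3(BJ)/def2-SVP in the gas phase stands at 16.9 kcal/mol above the minimum at the reactant end of the path; C3-N5 is 2.76 Å long (bond order 0.05), C3-N6 is 2.51 Å long (0.07). At 98% of that stretch the path is not yet at its end: the energy there lies 5.1 kcal/mol above the minimum at the product end of the path. The step has a reaction energy in electronic energy between the minima at the two ends of the path at B3LYP-D3(BJ)/def2-SVP in the gas phase that comes to 11.8 kcal/mol.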